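The bonds to make and break can be read from `C/[CH:1]=[CH:7]/[CH2:9][SiH2:3]c1ncco1>>C[C@H:1]([CH:7]=[CH2:9])[SiH2:3]c1ncco1`: Si3-C1 forms and Si3-C9 breaks. As drawn, from left to right, this step is a 1,3-silyl shift of an allylsilane. Silicon has to pass from C9, the methylene end of the three-carbon chain, to C1, the carbon that carries the methyl group. The drawn double bond shifts as well: C9-C7 rises to a double bond and C7-C1 drops to a single bond. Si3 also bears two hydrogens and a five-membered ring holding one nitrogen and one oxygen, attached through the ring carbon between those two atoms. How far is silicon from each end carbon at the saddle point, and has one bond come further than the other?

The optimised saddle point has a single imaginary frequency of 383i cm-1 and Si3-C1 at 2.26 Å and Si3-C9 at 2.27 Å at the transition state. The bond under cleavage starts from an Si3-C9 distance of 1.89 Å at the reactant end of the path, and the new bond ends with an Si3-C1 distance of 1.90 Å at the product end of the path. For the electronic measures, the bond orders are of Wiberg's kind, in the IAO basis and the charges are IAO charges, at B3LYP-D3(BJ)/def2-SVP. In these terms, Si3-C9 has made 71% of its change in bond order at the transition state, and Si3-C1 has made 32% of its change in bond order. Si3-C9 is further along than Si3-C1 at the transition state. Between the two ends of the path, the two forming and breaking bonds have made 51% of their change in bond order on average at the transition state, and the saddle point is central. The carbon chain at this point has C9-C7 with a bond order of 1.29 at the transition state and C7-C1 with a bond order of 1.27. Along the path the bonds change in one stage.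

What happens to the charge on the migrating atom and on its new partner? Silicon carries 0.79 e on Si3 at the reactant end of the path, against 0.87 e on Si3 at the transition state. The receiving carbon carries -0.14 e on C1 at the reactant end of the path, against -0.28 e on C1 at the transition state.

How high is the saddle point, and where does the step end? For the energies, energies are given in free energy (low modes after Grimme, 1 M) at ωB97M-V/def2-TZVP//B3LYP-D3(BJ)/def2-SVP in the gas phase, unless something else is named, and a barrier is counted from the minimum at the reactant end of the path. The calculation puts the step at a 46.0 kcal/mol barrier in free energy (low modes after Grimme, 1 M) above the minimum at the reactant end of the path at ωB97M-V/def2-TZVP//B3LYP-D3(BJ)/def2-SVP in the gas phase. The end of the step comes with a 3.9 kcal/mol reaction energy in free energy (low modes after Grimme, 1 M) between the minima at the two ends of the path at ωB97M-V/def2-TZVP//B3LYP-D3(BJ)/def2-SVP in the gas phase.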